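What has to be known about `[H]/N=C(N)\[C:3](=N/[H])[C:1](=[O:4])[NH:9]N>>[O+:4]#[C-:1].[H]/N=C(N)\[C:3](=N/[H])[NH:9]N`? On seeing it, the forecaster thought of a shift: N9 would pass from the carbonyl carbon C1 to the adjacent imine carbon C3 while carbon monoxide left. It reasoned that N9 would bridge C1 and C3 in a three-membered arrangement. Pulling N9 off C1 should cost something, since its lone pair would be spread into the carbonyl. The forecaster argued that C3 could accept the nitrogen only through a three-centre geometry. The carbonyl carbon would have to rehybridise toward the linear diatomic, and the oxygen would have to shorten its bond. The forecaster judged that the amidine and hydrazine groups should help somewhat by stabilising positive character developing on C3, but it was mistaken about the amidine, which is bonded to C3 through its carbon and withdraws electrons. From these costs and that supposed help the forecaster inferred one figure for the barrier. The forecaster pictured N9 roughly equidistant from the two carbons, and it expected N9 to stay slightly closer to the carbon it was leaving. It reasoned that the transition state would be central, with the migrating group roughly midway and the leaving fragment still unformed.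

What must be settled before any distance is compared? The number of stages comes first, and in the calculation the path runs in one stage. So one saddle point carries the whole change, and its geometry is the thing to inspect.

Take the new bond. N9-C3 has a destination, N9-C3 measuring 1.37 Å at the product end of the path. On the way there, the optimised saddle point has N9-C3 measuring 1.64 Å at the transition state; the forecast of 1.95 Å for N9-C3 is 0.31 Å longer than the calculated value.

What of the bond that is lost? For N9-C1 the path opens with N9-C1 measuring 1.36 Å at the reactant end of the path. The same saddle point has N9-C1 measuring 1.63 Å at the transition state; the forecast of 1.85 Å for N9-C1 is 0.22 Å longer than the calculated value.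

The drawn structures show a third bond that changes: C1-C3 breaks. It starts as C1-C3 measuring 1.52 Å at the reactant end of the path, and the computed saddle point has C1-C3 measuring 1.68 Å at the transition state.

Distances alone leave a question open, and a second measure is needed. Here by bond order is meant the Wiberg bond order in the IAO basis, by charge the IAO charge, at B3LYP-D3(BJ)/def2-SVP. C1-O4 lies outside the three-atom ring, and the saddle point carries a bond order of 1.98 for C1-O4 at the transition state. For the three bonds of the ring, N9-C3 stands at 55% of its change in bond order, C1-C3 stands at 31% of its change in bond order and N9-C1 stands at 44% of its change in bond order. On average the three forming and breaking bonds stand at 43% of their change in bond order. As to the look of the saddle point, the blind forecast that the transition state would be central holds: the transition state is central.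

That leaves the energies, and their terms have to be fixed before any figure can mean anything: the level is M06-2X/def2-TZVP//B3LYP-D3(BJ)/def2-SVP in the gas phase and the energies are given in electronic energy, unless something else is named; a barrier is counted from the minimum at the reactant end of the path. How do the two ends of the path compare? Between them stands a reaction energy of 4.1 kcal/mol in electronic energy between the minima at the two ends of the path at M06-2X/def2-TZVP//B3LYP-D3(BJ)/def2-SVP in the gas phase.

And how high is the saddle point itself? Keeping the structures of the saddle point and of the minima on both sides as B3LYP-D3(BJ)/def2-SVP gave them, the barrier in electronic energy above the minimum at the reactant end of the path in the gas phase is 83.7 kcal/mol at B3LYP-D3(BJ)/def2-SVP, 82.3 kcal/mol at ωB97M-V/def2-TZVP and 81.5 kcal/mol at M06-2X/def2-TZVP. The blind forecast of 55.0 kcal/mol for the barrier in electronic energy above the minimum at the reactant end of the path at M06-2X/def2-TZVP//B3LYP-D3(BJ)/def2-SVP in the gas phase lies 26.5 kcal/mol under the calculated value.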